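`C1CC1[N+:3](=[CH2:1])[O-:6].COC(=O)C[C:7]#[CH:8]`

Start with what is drawn. In one partner, C1 is an unsubstituted methylene end, double-bonded to N3, and N3 carries O6 with its negative charge and a cyclopropyl group. In the other, C8 is the terminal alkyne carbon with its one hydrogen, while C7 carries a methylene group that leads on to a methyl ester. The reaction as drawn is `C1CC1[N+:3](=[CH2:1])[O-:6].COC(=O)C[C:7]#[CH:8]>>COC(=O)C[C:7]1=[CH:8][CH2:1][N:3](C2CC2)[O:6]1`. As drawn, from left to right, this step is a 1,3-dipolar cycloaddition of a nitrone to an alkyne. C1-C8 and O6-C7 are the two new bonds, C1-N3 drops to a single bond, and C8-C7 drops to a double bond. The ring of the product holds five atoms: C1, N3, O6, C7 and C8.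

The forecaster reasoned that the methylene would keep the ester out of conjugation with the triple bond. It judged the alkyne essentially unactivated, and it expected a fairly ordinary barrier. The forecaster reasoned that two pi bonds would be traded for two single bonds, so the step should be strongly exothermic.

The level is ωB97M-V/def2-TZVP//B3LYP-D3(BJ)/def2-SVP in the gas phase, the energies are given in electronic energy and a barrier is counted from the separated molecules, unless something else is named. The climb to the saddle point comes out as an 11.3 kcal/mol barrier at ωB97M-V/def2-TZVP//B3LYP-D3(BJ)/def2-SVP in the gas phase, in electronic energy, above the separated molecules. The blind forecast of 19.0 kcal/mol for the barrier in electronic energy above the separated molecules at ωB97M-V/def2-TZVP//B3LYP-D3(BJ)/def2-SVP in the gas phase proved 7.7 kcal/mol too high.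

That is the bare electronic figure, and the same saddle point can be quoted in other kinds of energy. With zero-point energy in the count, the calculation has a 12.7 kcal/mol barrier at ωB97M-V/def2-TZVP//B3LYP-D3(BJ)/def2-SVP in the gas phase, in electronic energy with zero-point energy, above the separated molecules. The barrier, counted from the separated molecules, rises by 1.4 kcal/mol when electronic energy with zero-point energy takes the place of electronic energy at B3LYP-D3(BJ)/def2-SVP in the gas phase.

The enthalpy of activation is the heat content of the saddle point minus that of the separated molecules, with zero-point energy and thermal motion counted in. For this step, the enthalpy figure is a 12.1 kcal/mol barrier at ωB97M-V/def2-TZVP//B3LYP-D3(BJ)/def2-SVP in the gas phase, in enthalpy, above the separated molecules. The barrier, counted from the separated molecules, moves by 0.8 kcal/mol when enthalpy takes the place of electronic energy at B3LYP-D3(BJ)/def2-SVP in the gas phase: the two values count as about the same.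

Free energy is the figure a synthetic chemist tends to reach for, and here it stands as a 25.1 kcal/mol barrier at ωB97M-V/def2-TZVP//B3LYP-D3(BJ)/def2-SVP in the gas phase, in free energy (harmonic, 1 atm), above the separated molecules. The barrier, counted from the separated molecules, rises by 13.8 kcal/mol when free energy (harmonic, 1 atm) takes the place of electronic energy at B3LYP-D3(BJ)/def2-SVP in the gas phase. Treating the low modes after Grimme brings a 26.1 kcal/mol barrier at ωB97M-V/def2-TZVP//B3LYP-D3(BJ)/def2-SVP in the gas phase, in free energy (low modes after Grimme, 1 atm), above the separated molecules. The barrier, counted from the separated molecules, rises by 14.8 kcal/mol when free energy (low modes after Grimme, 1 atm) takes the place of electronic energy at B3LYP-D3(BJ)/def2-SVP in the gas phase.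

The standard state is the last choice to make. The harmonic treatment on the molar scale has a 23.2 kcal/mol barrier at ωB97M-V/def2-TZVP//B3LYP-D3(BJ)/def2-SVP in the gas phase, in free energy (harmonic, 1 M), above the separated molecules. Its counterpart with low modes after Grimme is a 24.2 kcal/mol barrier at ωB97M-V/def2-TZVP//B3LYP-D3(BJ)/def2-SVP in the gas phase, in free energy (low modes after Grimme, 1 M), above the separated molecules.

Now for where the step leads. The path ends with a reaction energy of -43.4 kcal/mol at ωB97M-V/def2-TZVP//B3LYP-D3(BJ)/def2-SVP in the gas phase, in electronic energy, between the minima at the two ends of the path. The geometry method has a reaction energy of -41.1 kcal/mol at B3LYP-D3(BJ)/def2-SVP in the gas phase, in electronic energy, between the minima at the two ends of the path. The relaxed molecules show a reaction energy of -54.5 kcal/mol at ωB97M-V/def2-TZVP//B3LYP-D3(BJ)/def2-SVP in the gas phase, in electronic energy, between the separate, relaxed molecules of the two sides. The blind forecast of -36.0 kcal/mol for the reaction energy in electronic energy between the separate, relaxed molecules of the two sides at ωB97M-V/def2-TZVP//B3LYP-D3(BJ)/def2-SVP in the gas phase proved 18.5 kcal/mol too high.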